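`CC(C)/[CH:8]=[S+:5]/[O-:6].CO[C:7](C)=[CH2:1]`

Five atoms make up the ring in which the bonds change: C8, S5 and O6 of `CC(C)/[CH:8]=[S+:5]/[O-:6]`, and C7 and C1 of `CO[C:7](C)=[CH2:1]`. Before trusting any number, what can the drawing alone tell? S5 stands between C8 and O6, and C8 carries the isopropyl group. C7 carries the methyl and the methoxy group, and C1 is the bare methylene end. The dipole has two ends, the alkene has two ends, and they can be paired in two ways. What has to be known next is which pairing makes which bonds.

One pairing joins the substituted carbon C7 to carbon C8, as `CC(C)/[CH:8]=[S+:5]/[O-:6].CO[C:7](C)=[CH2:1]>>CO[C@@:7]1(C)[C@H:8](C(C)C)[S:5][O:6][CH2:1]1` draws it: C8-C7 forms and O6-C1 forms. Its endo version ends in `CO[C@:7]1(C)[CH2:1][O:6][S:5][C@H:8]1C(C)C`. Endo and exo go by the alkene's methyl group here, and not by its ether group. The endo substituted carbon at carbon path: this sulfine has two forms, and this step starts from the one with the larger group on carbon across from the oxygen; its barrier and reaction energy count from that form alone. The other pairing joins C7 to oxygen O6, as `CC(C)/[CH:8]=[S+:5]/[O-:6].CO[C:7](C)=[CH2:1]>>CO[C@:7]1(C)[O:6][S:5][C@H:8](C(C)C)[CH2:1]1` draws it: O6-C7 forms and C8-C1 forms. Its exo version ends in `CO[C@@:7]1(C)[CH2:1][C@@H:8](C(C)C)[S:5][O:6]1`. The exo substituted carbon at oxygen path: this sulfine has two forms, and this step starts from the one with the larger group on carbon across from the oxygen; its barrier and reaction energy count from that form alone. The pairing of C7 with C8 also has an exo version, which ends in `CO[C@:7]1(C)[CH2:1][O:6][S:5][C@@H:8]1C(C)C`. The exo substituted carbon at carbon path: this sulfine has two forms, and this step starts from the one with the larger group on carbon across from the oxygen; its barrier and reaction energy count from that form alone. The pairing of C7 with O6 also has an endo version, which ends in `CO[C@@:7]1(C)[CH2:1][C@H:8](C(C)C)[S:5][O:6]1`. The endo substituted carbon at oxygen path: this sulfine has two forms, and this step starts from the one with the larger group on carbon across from the oxygen; its barrier and reaction energy count from that form alone. Within a pairing the new bonds are the same, and the two products differ at the stereocentre C8. On each of the four paths, C8-S5 drops to a single bond and C7-C1 drops to a single bond.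

Three things stay open. How far have the new bonds come at each transition state? How high is each barrier? And does anything about the transition states go along with those barriers?

Start with the geometry, which can be checked bond by bond. Lengths alone leave progress open, and progress needs a yardstick: bond orders are Wiberg bond orders in the IAO basis, at B3LYP-D3(BJ)/def2-SVP. The endo substituted carbon at carbon path has 2.23 Å for C8-C7 and 2.04 Å for O6-C1 at the transition state of the endo substituted carbon at carbon path, and on average the two forming bonds stand at 40% of their change in bond order. The exo substituted carbon at oxygen path shows 2.10 Å for C8-C1 and 2.60 Å for O6-C7 at the transition state of the exo substituted carbon at oxygen path, and on average the two forming bonds stand at 30% of their change in bond order. The exo substituted carbon at carbon path shows 2.21 Å for C8-C7 and 2.07 Å for O6-C1 at the transition state of the exo substituted carbon at carbon path, and on average the two forming bonds stand at 40% of their change in bond order. The endo substituted carbon at oxygen path shows 2.15 Å for C8-C1 and 2.61 Å for O6-C7 at the transition state of the endo substituted carbon at oxygen path, and on average the two forming bonds stand at 28% of their change in bond order.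

How high is each barrier? Any answer needs its footing: the setting, unless another is named: electronic energy, ωB97M-V/def2-TZVP//B3LYP-D3(BJ)/def2-SVP, the gas phase, with a barrier measured from the separated molecules. In rising order of the barrier in electronic energy above the separated molecules at ωB97M-V/def2-TZVP//B3LYP-D3(BJ)/def2-SVP in the gas phase: the exo substituted carbon at oxygen path, 15.5 kcal/mol; the endo substituted carbon at oxygen path, 17.0 kcal/mol; the exo substituted carbon at carbon path, 29.1 kcal/mol, and the endo substituted carbon at carbon path, 29.9 kcal/mol, about the same.

What separates the two versions of the pairing of C7 with O6? The exo substituted carbon at oxygen path is favoured over the endo substituted carbon at oxygen path, of the paths computed. For the size of that gap, the barrier in electronic energy above the separated molecules at ωB97M-V/def2-TZVP//B3LYP-D3(BJ)/def2-SVP in the gas phase of the endo substituted carbon at oxygen path lies 1.5 kcal/mol above that of the exo substituted carbon at oxygen path. What separates the two pairings? Taking the exo versions, the barrier in electronic energy above the separated molecules at ωB97M-V/def2-TZVP//B3LYP-D3(BJ)/def2-SVP in the gas phase of the exo substituted carbon at carbon path lies 13.6 kcal/mol above that of the exo substituted carbon at oxygen path. Across the remaining contrast, the barrier in electronic energy above the separated molecules at ωB97M-V/def2-TZVP//B3LYP-D3(BJ)/def2-SVP in the gas phase of the exo substituted carbon at oxygen path lies 14.4 kcal/mol below that of the endo substituted carbon at carbon path.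

Where do the transition states part? Is the making of the two bonds even? In rising order of the synchronicity at the transition state: the endo substituted carbon at oxygen path, 0.55, and the exo substituted carbon at oxygen path, 0.55, about the same; the exo substituted carbon at carbon path, 0.98, and the endo substituted carbon at carbon path, 0.99, about the same. Which new bond has come further on each path? At the transition state of the endo substituted carbon at carbon path, O6-C1 and C8-C7 are about equally far along. At the transition state of the exo substituted carbon at oxygen path, O6-C7 is less advanced than C8-C1. At the transition state of the endo substituted carbon at oxygen path, O6-C7 is less advanced than C8-C1. Where along its path does each transition state stand? The transition state of the endo substituted carbon at carbon path is central, while the transition state of the exo substituted carbon at carbon path is early. The transition state of the exo substituted carbon at oxygen path is early, and the transition state of the endo substituted carbon at oxygen path is early.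

Does the share of bond change at the transition state go along with the barrier?

Among the four paths, in every pair that differs in both, the lower barrier in electronic energy above the separated molecules at ωB97M-V/def2-TZVP//B3LYP-D3(BJ)/def2-SVP in the gas phase goes with the smaller mean share of their change in bond order that the two forming bonds have made at the transition state; in one further pair the barrier differs though that share does not.

Now the reaction energies. In rising order of the reaction energy in electronic energy between the separate, relaxed molecules of the two sides at ωB97M-V/def2-TZVP//B3LYP-D3(BJ)/def2-SVP in the gas phase: the endo substituted carbon at oxygen path, -39.8 kcal/mol, and the exo substituted carbon at oxygen path, -38.9 kcal/mol, about the same; the endo substituted carbon at carbon path, -26.6 kcal/mol, and the exo substituted carbon at carbon path, -26.5 kcal/mol, about the same.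

Does the reaction energy go along with the barrier?

Among the four paths, in every pair that differs in both, the lower barrier in electronic energy above the separated molecules at ωB97M-V/def2-TZVP//B3LYP-D3(BJ)/def2-SVP in the gas phase goes with the lower reaction energy between the separate, relaxed molecules of the two sides; in one further pair the barrier differs though the reaction energy does not.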